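What the forecaster has in front of it are the structures, the bonds that change, the level and the medium, and it has no number of the calculation at all. We give ourselves the same view and draw the step: `O=C(C(F)(F)F)[c:3]1cc[c:8]([O:5][CH2:6][CH:4]=[CH2:7])[cH:11][cH:10]1>>O=C(C(F)(F)F)[C:3]1=[CH:10][C@H:11]([CH2:7][CH:4]=[CH2:6])[C:8](=[O:5])C=C1`. As drawn, from left to right, this step is a Claisen-type [3,3]-sigmatropic rearrangement of an allyl vinyl or allyl aryl ether, sulfide or amine.

Let us read the drawing. O5 sits on the ring carbon C8, and the allyl chain runs from O5 through C6 and C4 to C7, with its double bond at C4-C7. The trifluoroacetyl group stands on C3, para to C8, and C11 is a ring carbon next to C8. The drawing asks for two main changes: O5-C6 breaks and a new bond C11-C7 forms. C8-O5 rises to a double bond, C6-C4 rises to a double bond, and C4-C7 drops to a single bond.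

The forecaster reasoned that the ring would give up its delocalisation energy, and it expected a step much harder than the same shift in a simple allyl vinyl ether. The trifluoroacetyl group should pull electron density from the ring and from the oxygen lone pair. That pull should strengthen the double-bond character of the aryl-oxygen bond and should make C11 a weaker nucleophile. The forecaster concluded that both effects would push the barrier slightly upward relative to the unsubstituted ether. The forecaster pictured a partly dissociative transition state, with O5-C6 already stretched and C11-C7 still long. The forecaster judged that this transition state would be central.

Before any energy we fix the terms: energies are given in electronic energy at ωB97M-V/def2-TZVP//B3LYP-D3(BJ)/def2-SVP in the gas phase and a barrier is counted from the reactant at its lowest located minimum, unless something else is named. For this shift of the allyl group the calculation gives a barrier that comes to 41.1 kcal/mol above the reactant at its lowest located minimum, in electronic energy at ωB97M-V/def2-TZVP//B3LYP-D3(BJ)/def2-SVP in the gas phase. The blind forecast of 33.0 kcal/mol for the barrier in electronic energy above the reactant at its lowest located minimum at ωB97M-V/def2-TZVP//B3LYP-D3(BJ)/def2-SVP in the gas phase turned out 8.1 kcal/mol too low. Next comes a reaction energy of 11.2 kcal/mol between the reactant and the product, each at its lowest located minimum, in electronic energy at ωB97M-V/def2-TZVP//B3LYP-D3(BJ)/def2-SVP in the gas phase.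

Now the geometry of the saddle point. In the optimised structure six of the labelled atoms form a ring, lying roughly as in the chair form of cyclohexane. That structure carries a single imaginary frequency of 352i cm-1. Of the stretching of the two forming and breaking bonds in the imaginary mode, C11-C7 makes up 52%, and of the stretching of the two forming and breaking bonds in the imaginary mode, O5-C6 makes up 48%. For the breaking carbon-oxygen bond we read an O5-C6 distance of 1.43 Å at the reactant end of the path and an O5-C6 distance of 2.17 Å at the transition state. The forecast of 1.95 Å for O5-C6 turned out 0.22 Å too short. The new carbon-carbon bond comes with a C11-C7 distance of 1.57 Å at the product end of the path and a C11-C7 distance of 2.23 Å at the transition state. The forecast of 2.22 Å for C11-C7 turned out 0.01 Å too short, which counts as a hit.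

We turn from lengths to electrons: the bond orders are of Wiberg's kind, in the IAO basis and the charges are IAO charges, at B3LYP-D3(BJ)/def2-SVP. At the two bonds that form and break we read a bond order of 0.35 for C11-C7 at the transition state and a bond order of 0.26 for O5-C6. The product as drawn has double bonds at C8-O5, C6-C4 and C10-C3. Here the calculation has a bond order of 1.48 for C8-O5 at the transition state, a bond order of 1.52 for C6-C4 and a bond order of 1.47 for C10-C3. The same drawing has single bonds at C11-C8, C4-C7 and C11-C10. For those three we read a bond order of 1.16 for C11-C8, a bond order of 1.42 for C4-C7 and a bond order of 1.29 for C11-C10. The oxygen end of the breaking bond shows a charge of -0.31 e on O5 at the reactant end of the path and a charge of -0.44 e on O5 at the transition state. Its carbon end shows a charge of -0.04 e on C6 at the reactant end of the path and a charge of -0.14 e on C6 at the transition state.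

How does the change run along the path? Along the path the bonds change in one stage. Along the path C11-C7 lags behind O5-C6. And how far has each bond come at the saddle point? O5-C6 has covered 72% of the way to its product bond order at the transition state, and C11-C7 has covered 38% of the way to its product bond order. On average the two forming and breaking bonds stand at 55% of their change in bond order. One further measure of the same point is a synchronicity of 0.69 at the transition state. The blind forecast that the transition state would be central holds: the transition state is central.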